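What happens step by step along the path of `CC[C:6](=[O:2])[C:8](C)(C)[B:3](OC)OC>>CC[C:6]([O:2][B:3](OC)OC)=[C:8](C)C`, and how high is the climb?

Let us take this slowly and read the drawing atom by atom. On the left, C8 carries two methyl groups and the boron B3, and B3 carries two methoxy groups. Next to C8 stands the carbonyl carbon C6, which bears an ethyl group and a double bond to O2. On the right, B3 sits on O2, still with its two methoxy groups, and a double bond joins C6 and C8. Compare the two sides and the changes can be read off. B3-O2 forms and B3-C8 breaks. C6-O2 drops to a single bond, and C8-C6 rises to a double bond.

As drawn, from left to right, this step is a 1,3-shift of boron from carbon to oxygen in an alpha-boryl ketone.

Before any number, reason from the drawing alone. One would expect the path to run in a single stage, with the two bonds at boron coupled. The forecaster reasoned that the oxygen lone pair could engage boron while B3-C8 was still largely intact, so B3-O2 should change before B3-C8. The transition state should lie central on the way. The forecaster reasoned that the two methyl groups on C8 should ease the barrier, while the methoxy groups on B3 should raise it slightly.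

Now we walk the path, and we need to agree on terms. For the energies, unless something else is named, an energy here is an electronic energy at B3LYP-D3(BJ)/def2-SVP in the gas phase and a barrier is counted from the minimum at the reactant end of the path. For the bonds, the bond orders are of Wiberg's kind, in the IAO basis and the charges are IAO charges.

Where does the transition state lie? The transition state lies at 36% of the stretch of the path in which the bonds change. The blind forecast that the transition state would be central holds: the two forming and breaking bonds have made 52% of their change in bond order at the transition state, on average: by that measure (under 40% early, over 60% late) it is central; where it lies on the way, in per cent of the stretch, is another measure.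

How high does the path climb? In the calculation the climb comes out as a 25.2 kcal/mol barrier at ωB97M-V/def2-TZVP//B3LYP-D3(BJ)/def2-SVP in the gas phase, in electronic energy, above the minimum at the reactant end of the path. Beside it stands a 26.5 kcal/mol barrier at B3LYP-D3(BJ)/def2-SVP in the gas phase, in electronic energy, above the minimum at the reactant end of the path. The blind forecast of 20.0 kcal/mol for the barrier in electronic energy above the minimum at the reactant end of the path at B3LYP-D3(BJ)/def2-SVP in the gas phase came out 6.5 kcal/mol too low.

Take the shape of the path next. The blind forecast that the path would run in one stage holds: along the path the bonds change in one stage.

How do B3-O2 and B3-C8 run along the path? B3-O2 is half changed at 30% of the stretch of the path in which the bonds change, and B3-C8 is half changed at 38% of that stretch. The blind forecast that B3-O2 would change before B3-C8 along the path has the numbers leaning in its favour: they put B3-O2 ahead, though not by enough on every measure for a firm call.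

Now look at B3 between its two partners, O2 and C8. The point at 51% of the stretch of the path in which the bonds change has an electronic energy at B3LYP-D3(BJ)/def2-SVP in the gas phase of 21.4 kcal/mol above the minimum at the reactant end of the path, with 1.45 Å for B3-O2 (bond order 0.84), 2.18 Å for B3-C8 (0.20). Stay with the same two bonds at B3 for one more look. The point at 98% of that stretch has an energy of -0.3 kcal/mol, with 1.39 Å for B3-O2 (bond order 0.98), 2.72 Å for B3-C8 (0.02).

At 98% of that stretch the path is not yet at its end: the energy there lies 16.9 kcal/mol above the minimum at the product end of the path. The whole step has a reaction energy of -17.2 kcal/mol at B3LYP-D3(BJ)/def2-SVP in the gas phase, in electronic energy, between the minima at the two ends of the path.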